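Two bonds are at stake in `C[C:4](=[O:9])[N:3](C)[SiH2:7]C(F)(F)F>>C/[C:4]([O:9][SiH2:7]C(F)(F)F)=[N:3]\C`: Si7-O9 has to be made and Si7-N3 has to be broken. As drawn, from left to right, this step is a 1,3-shift of a silyl group from nitrogen to oxygen. On the left stands an amide. C4 is its carbonyl carbon, double-bonded to O9, single-bonded to N3, and carrying a methyl group. N3 has three neighbours: C4, a methyl group of its own and Si7. Si7 has four neighbours: N3, two hydrogens and the carbon of a trifluoromethyl group. On this side O9 is bonded to C4 alone. On the right stands a silyl imidate, an isomer of the amide, open-chain like it. O9 is now the link between C4 and Si7, and it has two neighbours. N3 has two neighbours as well, C4 and its methyl group. In the drawing, N3-C4 rises to a double bond, and C4-O9 drops to a single bond. C4 has three neighbours on both sides of the arrow, and neither molecule carries a formal charge. The two levels differ in how the energy is computed, not in the structures: the geometries are those of B3LYP-D3(BJ)/def2-SVP; reaction energies are differences between the reactant and the product, each at its lowest located minimum; the comparison is of electronic energies in the gas phase. At B3LYP-D3(BJ)/def2-SVP this step's reaction energy is 6.4 kcal/mol; at B3LYP-D3(BJ)/def2-TZVP it is 4.0 kcal/mol: the reaction energy shifts by -2.4 kcal/mol. In this class, with 198 steps counted, the shift has a median of -1.7 kcal/mol, eight of ten from -2.3 kcal/mol to -1.5 kcal/mol; among those counted, this step lies under that span. As to a further step of the class, its reaction energy at B3LYP-D3(BJ)/def2-SVP less 1.7 kcal/mol stands for the one at B3LYP-D3(BJ)/def2-TZVP, usually to within 0.6 kcal/mol, that span's farthest reach from its median; such a margin covers the move from one level to the other and says nothing of the error left at the second. Worked on this step, 6.4 kcal/mol less 1.7 kcal/mol makes 4.7 kcal/mol; the calculation at B3LYP-D3(BJ)/def2-TZVP has 4.0 kcal/mol; the two values lie 0.7 kcal/mol apart, outside the margin.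

How often such an estimate holds was counted on some computed cases of the class; for further cases it may hold less often.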